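In `C/[N:8]=[N+:7](\C)[N-:6]C1CC1.FC[C:1]#[CH:4]>>C[N:8]1[N:7](C)[N:6](C2CC2)[CH:4]=[C:1]1CF`, two bonds have to be made, N8-C1 and N6-C4, and no drawn bond breaks. The N8-N7 bond, double on the left, drops to a single bond, and the triple bond C1-C4 becomes a double bond. As drawn, from left to right, this step is a 1,3-dipolar cycloaddition of an azimine to an alkyne. The three-nitrogen chain ends in N8, which carries a methyl group, and in N6, which carries the cyclopropyl group and the formal negative charge; the central N7 carries the second methyl group and the formal positive charge. In the alkyne, C1 bears the fluoromethyl group and C4 bears hydrogen. The two new bonds join the ends of the chain to the two alkyne carbons, so a ring of five atoms closes in the product. At the saddle point the reacting atoms form a ring of five atoms.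

The saddle point and the minima on both sides were optimised at B3LYP-D3(BJ)/def2-SVP; every other level in this account is a single point on those geometries. How high does the saddle point stand above the separated molecules at each level? And how far does each single-point barrier stand from the barrier at the geometry's own level? For what follows, the level is B3LYP-D3(BJ)/def2-SVP in the gas phase and the energies are given in electronic energy, unless something else is named; a barrier is counted from the separated molecules.

The account opens at the geometry's own level, with a barrier of 9.8 kcal/mol in electronic energy above the separated molecules at B3LYP-D3(BJ)/def2-SVP in the gas phase. The first single point yields a barrier of 17.1 kcal/mol in electronic energy above the separated molecules at B3LYP/6-31G(d)//B3LYP-D3(BJ)/def2-SVP in the gas phase. The second returns a barrier of 14.1 kcal/mol in electronic energy above the separated molecules at B3LYP-D3(BJ)/def2-TZVP//B3LYP-D3(BJ)/def2-SVP in the gas phase. The third gives a barrier of 10.2 kcal/mol in electronic energy above the separated molecules at M06-2X/6-31G(d)//B3LYP-D3(BJ)/def2-SVP in the gas phase. The fourth gives a barrier of 14.5 kcal/mol in electronic energy above the separated molecules at M06-2X/def2-TZVP//B3LYP-D3(BJ)/def2-SVP in the gas phase. The fifth and final single point yields a barrier of 8.4 kcal/mol in electronic energy above the separated molecules at PBE0-D3(BJ)/def2-SVP//B3LYP-D3(BJ)/def2-SVP in the gas phase.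

Now the reaction energies, from the separate molecules on the left to the ring product on the right. The geometry's own level has a -59.4 kcal/mol reaction energy in electronic energy between the separate, relaxed molecules of the two sides at B3LYP-D3(BJ)/def2-SVP in the gas phase. The first single point yields a -51.4 kcal/mol reaction energy in electronic energy between the separate, relaxed molecules of the two sides at B3LYP/6-31G(d)//B3LYP-D3(BJ)/def2-SVP in the gas phase. The second returns a -50.6 kcal/mol reaction energy in electronic energy between the separate, relaxed molecules of the two sides at B3LYP-D3(BJ)/def2-TZVP//B3LYP-D3(BJ)/def2-SVP in the gas phase. The third gives a -63.4 kcal/mol reaction energy in electronic energy between the separate, relaxed molecules of the two sides at M06-2X/6-31G(d)//B3LYP-D3(BJ)/def2-SVP in the gas phase. The fourth gives a -56.2 kcal/mol reaction energy in electronic energy between the separate, relaxed molecules of the two sides at M06-2X/def2-TZVP//B3LYP-D3(BJ)/def2-SVP in the gas phase. The fifth yields a -67.2 kcal/mol reaction energy in electronic energy between the separate, relaxed molecules of the two sides at PBE0-D3(BJ)/def2-SVP//B3LYP-D3(BJ)/def2-SVP in the gas phase.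

The shifts come next, in the order used above. For the first single point, in electronic energy in the gas phase, the change from B3LYP-D3(BJ)/def2-SVP to B3LYP/6-31G(d)//B3LYP-D3(BJ)/def2-SVP raises the barrier, counted from the separated molecules, by 7.3 kcal/mol. For the second, in electronic energy in the gas phase, the change from B3LYP-D3(BJ)/def2-SVP to B3LYP-D3(BJ)/def2-TZVP//B3LYP-D3(BJ)/def2-SVP raises the barrier, counted from the separated molecules, by 4.2 kcal/mol. In the third case, in electronic energy in the gas phase, the change from B3LYP-D3(BJ)/def2-SVP to M06-2X/6-31G(d)//B3LYP-D3(BJ)/def2-SVP moves the barrier, counted from the separated molecules, by 0.3 kcal/mol, which counts as about the same. In the fourth, in electronic energy in the gas phase, the change from B3LYP-D3(BJ)/def2-SVP to M06-2X/def2-TZVP//B3LYP-D3(BJ)/def2-SVP raises the barrier, counted from the separated molecules, by 4.7 kcal/mol. In the fifth and final case, in electronic energy in the gas phase, the change from B3LYP-D3(BJ)/def2-SVP to PBE0-D3(BJ)/def2-SVP//B3LYP-D3(BJ)/def2-SVP lowers the barrier, counted from the separated molecules, by 1.5 kcal/mol.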